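In `[N-:2]=[N+:3]=[O:5].CC(C)(C)O/[CH:9]=[CH:6]/C>>CC(C)(C)O[C@@H:9]1[O:5][N:3]=[N:2][C@H:6]1C`, the bonds to make are O5-C9 and N2-C6; as drawn, no bond breaks outright, while O5-N3 drops to a single bond and C9-C6 drops to a single bond. The step drawn here, read from left to right, is a 1,3-dipolar cycloaddition of nitrous oxide to an alkene.

Left side, two molecules. Nitrous oxide is a chain of three atoms, N2, N3 and O5, linked by two double bonds, with a formal minus charge on the terminal nitrogen N2 and a formal plus charge on the central nitrogen N3. The terminal oxygen O5 carries no formal charge. The alkene has its double bond between C9 and C6, drawn trans. C9 carries one hydrogen and the oxygen of a tert-butoxy group; C6 carries one hydrogen and a methyl group.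

Right side, one neutral molecule with a five-membered ring. Going round it: C9, O5, N3, N2, C6, back to C9, with a double bond between the two nitrogens. The oxygen end of the chain sits on the carbon with the tert-butoxy group, and the nitrogen end sits on the carbon with the methyl group. C9 now has two oxygens on it. C9 and C6 are both drawn as stereocentres.

Both levels are run on one set of geometries, from B3LYP-D3(BJ)/def2-SVP; a reaction energy is the difference between the separate, relaxed molecules of the two sides; the comparison is of electronic energies in the gas phase. The reaction energy of this step is -16.1 kcal/mol at M06-2X/def2-TZVP, -18.6 kcal/mol at ωB97M-V/def2-TZVP; the shift is -2.5 kcal/mol. Over 284 counted steps of this class, the median shift is -2.3 kcal/mol and eight of ten fall between -2.9 kcal/mol and -1.8 kcal/mol; this step, one of those counted, lies inside that span. For a further step of this class, the estimate of the reaction energy at ωB97M-V/def2-TZVP is the value at M06-2X/def2-TZVP less 2.3 kcal/mol, usually to within 0.6 kcal/mol, that span's farthest reach from its median; such a margin covers the move from one level to the other and says nothing of the error left at the second. For this step the rule yields -16.1 kcal/mol less 2.3 kcal/mol, that is -18.4 kcal/mol; at ωB97M-V/def2-TZVP the calculation gives -18.6 kcal/mol; the two values lie 0.2 kcal/mol apart, inside the margin; without the median shift the two values lie 2.5 kcal/mol apart.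

How often such an estimate holds was counted on some computed cases of the class; for further cases it may hold less often.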